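In `COc1ccccc1[C:7](=[CH2:9])[CH2:3][O:8][C:1](C)=[S:2]>>COc1ccccc1[C:7]([CH2:9][S:2][C:1](C)=[O:8])=[CH2:3]`, the bond to be made is S2-C9 and the bond to be broken is O8-C3. The step drawn here, read from left to right, is a [3,3] rearrangement of an O-allylic thiono compound to the S-allylic thiolo compound, drawn as one step. The reactant, `[CH2:9]=[C:7]([CH2:3][O:8][C:1](C)=[S:2])c1ccccc1OC`, has an alkene at its allylic end: C7 is doubly bonded to the methylene carbon C9 and singly bonded to the methylene carbon C3. C3 bears O8, which links it to C1, and C1 is a thiocarbonyl carbon doubly bonded to S2; in this molecule S2 has C1 as its only neighbour. The product, `[CH2:3]=[C:7]([CH2:9][S:2][C:1](C)=[O:8])c1ccccc1OC`, has C7 doubly bonded to the methylene carbon C3 and singly bonded to the methylene carbon C9. C9 bears S2, which links it to C1, and C1 is a carbonyl carbon doubly bonded to O8; in this molecule O8 has C1 as its only neighbour. On the allyl side, C3-C7 rises to a double bond and C7-C9 drops to a single bond. On the other side of the ring of reacting atoms, C1-O8 rises to a double bond and S2-C1 drops to a single bond. C7 also bears a benzene ring, and the ring carbon next to the one bonded to C7 carries a methoxy group. C1 bears a methyl group on both sides of the step. C3 and C9 each carry two hydrogens. A reaction energy is the difference between the reactant and the product, each at its lowest located minimum; the geometries come from B3LYP-D3(BJ)/def2-SVP and stay the same at both levels; the energies are electronic, in the gas phase. The reaction energy of this step is -13.2 kcal/mol at B3LYP-D3(BJ)/def2-SVP, -13.9 kcal/mol at ωB97M-V/def2-TZVP: a shift of -0.7 kcal/mol. Among the 344 steps counted for this class, shifts run from -1.9 kcal/mol to -0.8 kcal/mol in eight cases of ten, with a median of -1.3 kcal/mol; this step, one of those counted, lies over that span. For a further step in this class, the estimate of the reaction energy at ωB97M-V/def2-TZVP is the value at B3LYP-D3(BJ)/def2-SVP less 1.3 kcal/mol, allowing 0.6 kcal/mol, that span's farthest reach from its median; the margin is on the shift between the two levels alone, not on how accurate either level is. For this step the rule yields -13.2 kcal/mol less 1.3 kcal/mol, that is -14.5 kcal/mol, where ωB97M-V/def2-TZVP gives -13.9 kcal/mol, 0.6 kcal/mol away, inside the margin; a step beyond the span's end nearer the median can still lie inside the margin, which is the span's longer side.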